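`Fc1cccc([N:4]=[N+:3]=[N-:9])c1.c1cc([C:7]#[CH:5])co1`

I look at the azide first. Its N4 carries a fluorophenyl ring, with the fluorine meta to the azide, and N9 is the open end of the chain N4, N3, N9. Now the alkyne. Its C7 carries a furan ring, and C5 carries a hydrogen. I write the step down: `Fc1cccc([N:4]=[N+:3]=[N-:9])c1.c1cc([C:7]#[CH:5])co1>>Fc1cccc(-[n:4]2[n:3][n:9][cH:5][c:7]2-c2ccoc2)c1`. Two bonds must form, N4-C7 and N9-C5. The product has a five-membered ring of N4, N3, N9, C5 and C7. The two ring groups stand on adjacent atoms of it.

The step drawn here, read from left to right, is a 1,3-dipolar cycloaddition of an azide to an alkyne.

Before any number, I retell what a forecaster would reason from these structures. The forecaster reasoned that both partners must bend away from linearity. It reasoned that the new bonds would form over long distances. The forecaster thought the fluorine would lower the azide orbital energies a little. It judged that neither partner would be strongly activated. It expected the two ring groups on adjacent atoms to add to the barrier. For the overall energy, the forecaster reasoned that the azide's high energy content would be lost. It expected twisting between the rings to give back part of the conjugation.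

Now I need an energy. The setting, unless another is named: electronic energy, ωB97M-V/def2-TZVP//B3LYP-D3(BJ)/def2-SVP, the gas phase, with a barrier measured from the separated molecules. The calculation places the saddle point at a 19.1 kcal/mol barrier above the separated molecules, in electronic energy at ωB97M-V/def2-TZVP//B3LYP-D3(BJ)/def2-SVP in the gas phase. The blind forecast of 25.0 kcal/mol for the barrier in electronic energy above the separated molecules at ωB97M-V/def2-TZVP//B3LYP-D3(BJ)/def2-SVP in the gas phase was 5.9 kcal/mol too high.

I go through the kinds of energy in turn. Zero-point energy is the vibrational energy a molecule keeps even at absolute zero. With it in place I get a 19.6 kcal/mol barrier above the separated molecules, in electronic energy with zero-point energy at ωB97M-V/def2-TZVP//B3LYP-D3(BJ)/def2-SVP in the gas phase. Enthalpy comes next, with a 19.4 kcal/mol barrier above the separated molecules, in enthalpy at ωB97M-V/def2-TZVP//B3LYP-D3(BJ)/def2-SVP in the gas phase. Then I take free energy and write down a 32.0 kcal/mol barrier above the separated molecules, in free energy (harmonic, 1 atm) at ωB97M-V/def2-TZVP//B3LYP-D3(BJ)/def2-SVP in the gas phase. The low modes get their own treatment, and I note a 33.4 kcal/mol barrier above the separated molecules, in free energy (low modes after Grimme, 1 atm) at ωB97M-V/def2-TZVP//B3LYP-D3(BJ)/def2-SVP in the gas phase. The standard state closes this list, with a 30.1 kcal/mol barrier above the separated molecules, in free energy (harmonic, 1 M) at ωB97M-V/def2-TZVP//B3LYP-D3(BJ)/def2-SVP in the gas phase and a 31.5 kcal/mol barrier above the separated molecules, in free energy (low modes after Grimme, 1 M) at ωB97M-V/def2-TZVP//B3LYP-D3(BJ)/def2-SVP in the gas phase.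

Now I keep the geometries and vary the level. With the saddle point and the minima on both sides kept as optimised at B3LYP-D3(BJ)/def2-SVP, the barrier in electronic energy above the separated molecules in the gas phase comes to 12.8 kcal/mol at B3LYP-D3(BJ)/def2-SVP, 17.3 kcal/mol at ωB97X-D/def2-SVP, 20.8 kcal/mol at ωB97X-D/def2-TZVP and 19.1 kcal/mol at ωB97M-V/def2-TZVP. I compare each with the geometry's own level. First, in electronic energy in the gas phase, the change from B3LYP-D3(BJ)/def2-SVP to ωB97X-D/def2-SVP//B3LYP-D3(BJ)/def2-SVP raises the barrier, counted from the separated molecules, by 4.5 kcal/mol. Second, in electronic energy in the gas phase, the change from B3LYP-D3(BJ)/def2-SVP to ωB97X-D/def2-TZVP//B3LYP-D3(BJ)/def2-SVP raises the barrier, counted from the separated molecules, by 8.0 kcal/mol.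

One last check on the barrier remains. I take the four models one by one. To begin, going from the gas phase to a conductor-like polarizable continuum model of acetonitrile at B3LYP-D3(BJ)/def2-SVP, in electronic energy, raises the barrier, counted from the separated molecules, by 2.0 kcal/mol. Next, going from the gas phase to the SMD (solvation model based on density) continuum model of acetonitrile at B3LYP-D3(BJ)/def2-SVP, in electronic energy, moves the barrier, counted from the separated molecules, by 0.9 kcal/mol: the two values count as about the same. Then, going from the gas phase to a conductor-like polarizable continuum model of toluene at B3LYP-D3(BJ)/def2-SVP, in electronic energy, raises the barrier, counted from the separated molecules, by 1.1 kcal/mol. Finally, going from the gas phase to the SMD (solvation model based on density) continuum model of toluene at B3LYP-D3(BJ)/def2-SVP, in electronic energy, moves the barrier, counted from the separated molecules, by 0.1 kcal/mol: the two values count as about the same.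

I follow the path to its end. The step has a reaction energy of -63.2 kcal/mol between the minima at the two ends of the path, in electronic energy at ωB97M-V/def2-TZVP//B3LYP-D3(BJ)/def2-SVP in the gas phase. The geometry's own level gives a reaction energy of -60.7 kcal/mol between the minima at the two ends of the path, in electronic energy at B3LYP-D3(BJ)/def2-SVP in the gas phase. The separate molecules give a reaction energy of -70.6 kcal/mol between the separate, relaxed molecules of the two sides, in electronic energy at ωB97M-V/def2-TZVP//B3LYP-D3(BJ)/def2-SVP in the gas phase. The blind forecast of -60.0 kcal/mol for the reaction energy in electronic energy between the separate, relaxed molecules of the two sides at ωB97M-V/def2-TZVP//B3LYP-D3(BJ)/def2-SVP in the gas phase was 10.6 kcal/mol too high.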